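`O=[N+]([O-])/[CH:3]=[CH:8]/[CH:7]=[CH2:4].O=[N+]([O-])[C:9]#[C:5]C(F)(F)F>>O=[N+]([O-])[C@@H:3]1[CH:8]=[CH:7][CH2:4][C:5](C(F)(F)F)=[C:9]1[N+](=O)[O-]`

`CC/[CH:3]=[CH:8]/[CH:7]=[CH2:4].O=[N+]([O-])[C:9]#[C:5]C(F)(F)F>>CC[C@@H:3]1[CH:8]=[CH:7][CH2:4][C:5](C(F)(F)F)=[C:9]1[N+](=O)[O-]`

The two reactions drawn here belong to one class: read from left to right, each is a Diels-Alder reaction with an alkyne as the dienophile.

One swap separates the two drawings: C3 carries a nitro group in the nitro member and an ethyl group in the ethyl member. Everything else is shared. The alkyne partner is the same molecule in both reactions: a triple bond C5-C9, with a nitro group on C9 and a trifluoromethyl group on C5. The other partner is a diene, four carbons in a row, C3, C8, C7, C4, with double bonds at C3-C8 and C7-C4. C4 is an unsubstituted methylene end, and C3 is the opposite end of the chain.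

Same bookkeeping for both reactions: C4-C5 forms and C3-C9 forms, two new bonds, and no bond breaks outright. C5-C9 drops to a double bond. C8-C3 and C4-C7 each drop to a single bond, and C7-C8 rises to a double bond. The changed group sits directly on C3, one of the atoms that gains a new bond.

Each product is a six-membered ring of C3, C8, C7, C4, C5 and C9, with double bonds at C7-C8 and C5-C9. C4 is now a ring methylene, and C3 is a stereocentre holding one hydrogen and the varied group. The nitro member's product has nitro groups on the adjacent ring atoms C3 and C9; the ethyl member's has the ethyl group on C3 and the nitro group on C9. C5 keeps its trifluoromethyl group in both.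

The numbers compared are electronic energies in the gas phase; one set of geometries, from B3LYP-D3(BJ)/def2-SVP, serves both levels; both members' barriers are counted from the separated molecules; two barriers that lie 1.0 kcal/mol or less apart count as too close to call.

At M06-2X/def2-TZVP the calculation gives 13.6 kcal/mol for the nitro member and 6.0 kcal/mol for the ethyl member: the two lie 7.6 kcal/mol apart, and the ethyl member has the lower barrier.

The barriers at ωB97M-V/def2-TZVP are 13.8 kcal/mol for the nitro member and 7.1 kcal/mol for the ethyl member, a gap of 6.7 kcal/mol with the ethyl member as the lower.

From M06-2X/def2-TZVP to ωB97M-V/def2-TZVP the nitro member's barrier moves by +0.2 kcal/mol and the ethyl member's by +1.1 kcal/mol; the gap between the two, counted as the ethyl member's barrier less the nitro member's, changes from -7.6 kcal/mol to -6.7 kcal/mol, by 0.9 kcal/mol.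

Over 107 counted pairs, made of 150 reactions of this class, the sizes of the moves have these medians: 0.3 kcal/mol for a barrier, 0.2 kcal/mol for a gap; for eight of ten gaps the move is 0.3 kcal/mol or less; the order that is called at M06-2X/def2-TZVP, in 65 pairs, stands at ωB97M-V/def2-TZVP in 62, is turned round in none and is too close to call in 3; the count takes in this pair too.

If a further pair of this class is in question, what the gap is at M06-2X/def2-TZVP serves as the estimate at ωB97M-V/def2-TZVP, and eight of ten stay within 0.3 kcal/mol of that; against a gap's 0.2 kcal/mol, a barrier's own median move is 0.3 kcal/mol: more, but not twice as much; how true either level is lies outside these numbers.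

With 0.9 kcal/mol, the move of this pair's gap lies beyond the allowance of 0.3 kcal/mol; the order of the two holds, with the ethyl member the lower at M06-2X/def2-TZVP as at ωB97M-V/def2-TZVP.

How often such an estimate holds was counted on some computed cases of the class; for further cases it may hold less often.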